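The ring of atoms in which the bonds change has five members, and the reaction `Fc1ccc([C:7]#[N+:3][O-:2])cc1.CCO[C:8]#[CH:1]>>CCO[c:8]1[o:2][n:3][c:7](-c2ccc(F)cc2)[cH:1]1` draws them from two molecules. Three of the five, C7, N3 and O2, belong to the first molecule, a chain of three atoms in which C7 is triply bonded to N3 and N3 is singly bonded to O2. N3 carries a formal positive charge and O2 a formal negative charge. C7 carries a para-fluorophenyl group, a benzene ring with its fluorine on the carbon opposite the point of attachment. The other two atoms, C1 and C8, are the carbons of the triple bond in the second molecule. C1 carries one hydrogen. C8 carries an ethoxy group, bonded through its oxygen atom. In the reaction, two bonds form and none breaks as drawn: C7-C1 forms and O2-C8 forms, each joining an end of the three-atom chain to a carbon of the triple bond. C7-N3 drops to a double bond, and C1-C8 drops to a double bond. The product holds a new ring of five atoms, in which O2 now bears C8 in addition to N3, C7 now bears C1, and the formal charges are gone.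

The numbers of 42 reactions of our own computing, each, as drawn, a 1,3-dipolar cycloaddition of a nitrile oxide to an alkyne, stand together on a card (a summary in numbers, counted over reactions of one class) of this reaction's class; without exception they pair a nitrile oxide with a terminal alkyne; the card takes, of each reaction, the path that bonds the substituted carbon of the alkyne to the oxygen end of the dipole. All energies here are electronic, at ωB97M-V/def2-TZVP//B3LYP-D3(BJ)/def2-SVP in the gas phase, and a barrier is measured from the separated molecules. From 8.6 kcal/mol to 14.7 kcal/mol run the middle eight tenths of the card's barriers; the median of all is 11.2 kcal/mol. Estimating each member by the median of all the others gives a mean absolute error of 2.3 kcal/mol, and 50% of the members come out within two kcal/mol. The other members' median gives this reaction 11.1 kcal/mol. Computed, this reaction's barrier comes to 13.1 kcal/mol. That lies inside the span of the card's middle eight tenths. The estimate came out 2.0 kcal/mol too low, a miss about as large as the card's mean error of 2.3 kcal/mol. At the saddle point, for C7-C1 the card's middle eight tenths run from 2.10 Å to 2.21 Å, the card's estimate is 2.16 Å, the calculated length 2.16 Å; for O2-C8 the card's middle eight tenths run from 2.39 Å to 3.02 Å, the card's estimate is 2.68 Å, the calculated length 2.72 Å.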